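Bonds to make and break in `Cl[C:3]#[N+:4][O-:2].CC(=O)OC[CH:8]=[C:6](C)C>>CC(=O)OC[C@@H:8]1[O:2][N:4]=[C:3](Cl)[C:6]1(C)C`: C3-C6 forms, O2-C8 forms, C3-N4 drops to a double bond, and C6-C8 drops to a single bond. Nothing on that list breaks outright, so no atom leaves, and every atom of the two reactants ends up in the one product. O2-N4 is drawn single on both sides.

Now the atoms, one reactant at a time. The nitrile oxide `[O-:2][N+:4]#[C:3]Cl` is a chain of four heavy atoms: chlorine, C3, N4, O2. C3 carries the chlorine and a triple bond to N4. N4 has a formal plus charge and O2 a formal minus charge. The alkene `CC(=O)OC[CH:8]=[C:6](C)C` has its double bond between C6 and C8. C6 holds two methyl groups. C8 holds one hydrogen and a methylene, and that methylene leads through an oxygen to the acetate ester. The ester carries no label and is drawn unchanged in the product.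

The two ends of the chain are C3 and O2, and each bonds to one alkene carbon: C3 to C6, the carbon with the two methyl groups, and O2 to C8. Reading the product `CC(=O)OC[C@@H:8]1[O:2][N:4]=[C:3](Cl)[C:6]1(C)C` atom by atom: C6 has four carbon neighbours, namely C3, C8 and the two methyl groups. C8 has O2, C6, the methylene and a hydrogen, and it is drawn as a stereocentre. C3 keeps its chlorine and has a double bond to N4. The formal charges are gone. The ring of the product has five atoms: O2, N4, C3, C6 and C8. At the saddle point the reacting atoms form a ring of five atoms.

Each number in a solvent rests on single points at the gas-phase geometries, in electronic energy at B3LYP-D3(BJ)/def2-SVP, and is set against the gas phase; the barrier is counted from the complex of the two partners; up to 0.5 kcal/mol counts as about the same. For this step the calculation finds a barrier of 11.2 kcal/mol in the gas phase. C8 is the ring carbon that carries the methylene, and C6 is the ring carbon that carries the two methyl groups. With the conductor-like model, acetonitrile raises the barrier by 0.8 kcal/mol; toluene raises it by 0.4 kcal/mol: the second counts as about the same as in the gas phase. With SMD, acetonitrile lowers the barrier by 0.1 kcal/mol; toluene leaves it unchanged to the tenth of a kcal/mol: both count as about the same as in the gas phase. The two continuum models part most for acetonitrile: SMD gives a barrier 0.9 kcal/mol lower than the conductor-like model. The acetate ester lies outside the ring of the product. Charges are IAO charges. The labelled atoms are C3, N4 and O2 of the chain and C6 and C8 of the alkene: at them C3-C6 and O2-C8 form, C3-N4 drops to a double bond, C6-C8 drops to a single bond, and O2-N4 is drawn single on both sides. Signs aside, the labelled atoms bear 0.27 e less charge at the transition state than at the reactant end of the path. Take 100 steps computed alike whose labelled atoms bear over 0.10 e less charge, signs aside, at the transition state: acetonitrile in the conductor-like model lowers the barrier in 30 of them, leaves it about the same in 35 and raises it in 35; this step is among the 35 with the higher barrier; in SMD acetonitrile leaves this step's barrier about the same.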